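The bonds to be made and broken are read from the reaction as drawn: `O=c1o[cH:8][cH:2][cH:1][cH:3]1.Br[CH:6]=[CH2:9]>>O=C1O[C@H:8]2[CH:2]=[CH:1][C@@H:3]1[CH2:9][C@@H:6]2Br`. As drawn, from left to right, this step is a Diels-Alder reaction of a 2-pyrone with an alkene.

The left side holds two molecules. In the pyrone ring, C8 carries the ring oxygen, C3 carries the carbonyl carbon, and C2 and C1 link these two atoms on the other side. In bromoethene, C6 carries the bromine and C9 is a methylene end. The two new bonds are C3-C9, joining the methylene end to the carbon beside the carbonyl group, and C8-C6, joining the bromine-bearing carbon to the carbon beside the ring oxygen. No connection of the left side is gone. C2-C8 drops to a single bond, as do C3-C1 and C9-C6, while C1-C2 rises to a double bond. The product is a bridged bicyclic lactone with C8 and C3 as its bridgeheads. Three bridges link them: C2 and C1, C6 and C9, and the ring oxygen with the carbonyl carbon. C8, C3 and C6 are drawn as stereocentres, each with one hydrogen, and C6 bears the bromine.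

Reaction energies are differences between the separate, relaxed molecules of the two sides; both levels are run on one set of geometries, from B3LYP-D3(BJ)/def2-SVP; the energies are electronic, in the gas phase. The reaction energy of this step is -27.6 kcal/mol at B3LYP-D3(BJ)/def2-SVP, -32.1 kcal/mol at ωB97M-V/def2-TZVP, a shift of -4.5 kcal/mol. Over 317 counted steps of this class, the shift has a median of -5.2 kcal/mol, eight of ten from -6.4 kcal/mol to -4.2 kcal/mol; this step, one of those counted, lies inside that span. Given a further step of the class, the class's rule gives that step's reaction energy at ωB97M-V/def2-TZVP as the one at B3LYP-D3(BJ)/def2-SVP less 5.2 kcal/mol, usually to within 1.2 kcal/mol, as far as that span reaches from the median; it is the shift's spread that the margin measures: how near either level comes to the true value is another matter. Worked on this step, -27.6 kcal/mol less 5.2 kcal/mol makes -32.8 kcal/mol, where ωB97M-V/def2-TZVP gives -32.1 kcal/mol, 0.7 kcal/mol away, inside the margin.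

How often such an estimate holds was counted on some computed cases of the class; for further cases it may hold less often.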